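The azide `N#CC[N:5]=[N+:6]=[N-:3]` carries a cyanomethyl group on N5, the nitrogen at the substituted end of the azide chain, and in `C=C[N:5]=[N+:6]=[N-:3]` a vinyl group stands on that same nitrogen. In the cyanomethyl group a saturated methylene lies between N5 and the cyano group; in the vinyl group a carbon of a double bond is bonded directly to N5. Both azides meet the same partner, the cyclopentene `CC(=O)OC[C:2]1=[CH:8]CCC1`, whose ring double bond joins C2 and C8. C2 bears the side chain with the ester group, and C8 bears one hydrogen. The cyanomethyl reaction as drawn is `N#CC[N:5]=[N+:6]=[N-:3].CC(=O)OC[C:2]1=[CH:8]CCC1>>CC(=O)OC[C@:2]12CCC[C@H:8]1[N:3]=[N:6][N:5]2CC#N`. Two bonds form, N5-C2 and N3-C8, and the change between the members sits on N5, an atom that gains a bond.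

The forecaster reasoned that the filled orbital of the alkene would meet the empty orbital of the azide. An azide poorer in electrons should then react more easily. The cyanomethyl group was expected to pull electron density out of the azide and lower its empty orbital, with nothing lost at N5. The forecaster thought that the vinyl group would conjugate with the azide in the free molecule. That stabilization should be spent as N5 turned pyramidal in the forming ring. The forecaster also took the vinyl group to raise the empty orbital of the azide, probably mistakenly, since a conjugating group normally lowers that orbital relative to a plain alkyl group. The forecaster concluded that the cyanomethyl azide would have the lower barrier, by a definite gap.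

The setting, unless another is named: electronic energy, ωB97M-V/def2-TZVP//B3LYP-D3(BJ)/def2-SVP, the gas phase, with a barrier measured from the separated molecules. On the order of the two members, the blind forecast that the cyanomethyl member would have the lower barrier holds: the barrier in electronic energy above the separated molecules at ωB97M-V/def2-TZVP//B3LYP-D3(BJ)/def2-SVP in the gas phase for the cyanomethyl member, 15.8 kcal/mol, is lower than that for the vinyl member, 17.2 kcal/mol. The blind forecast of 2.0 kcal/mol for the gap by which the cyanomethyl member would lie below the other, both barriers taken in electronic energy above the separated molecules at ωB97M-V/def2-TZVP//B3LYP-D3(BJ)/def2-SVP in the gas phase, came out 0.6 kcal/mol too large, which counts as a hit. Read from one member to the other, the barrier in electronic energy above the separated molecules at ωB97M-V/def2-TZVP//B3LYP-D3(BJ)/def2-SVP in the gas phase of the vinyl member lies 1.4 kcal/mol above that of the cyanomethyl member.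

In each member the atoms N5, N6, N3, C8 and C2 form the ring of five atoms at the transition state. The transition state is early in both members. The bond at the changed nitrogen is N5-C2, and its partner across the ring is N3-C8. In the optimised structures, N5-C2 at the transition state of the cyanomethyl member, 2.22 Å, is longer than N3-C8, 2.13 Å, and N3-C8 at the transition state of the vinyl member, 2.12 Å, is shorter than N5-C2, 2.23 Å. For the progress of these bonds, bond orders are Wiberg bond orders in the IAO basis, at B3LYP-D3(BJ)/def2-SVP. The two members are about the same in the N5-C2 distance, the N3-C8 distance, the mean share of their change in bond order that the two forming bonds have made and the synchronicity, all at the transition state.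

The step ends in the fused bicyclic product, and the reaction energy in electronic energy between the separate, relaxed molecules of the two sides at ωB97M-V/def2-TZVP//B3LYP-D3(BJ)/def2-SVP in the gas phase for the cyanomethyl member, -37.9 kcal/mol, is lower than that for the vinyl member, -36.3 kcal/mol. The level that supplied the geometries has its own pair of barriers: the barrier in electronic energy above the separated molecules at B3LYP-D3(BJ)/def2-SVP in the gas phase for the vinyl member, 10.4 kcal/mol, is higher than that for the cyanomethyl member, 8.0 kcal/mol.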